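Reactant end of the path, no bond changed yet: the molecule is `N#Cc1cccc(-c2cccc(-c3nsc(=O)o3)c2)c1`, and the whole step as drawn is `N#Cc1cccc(-c2cccc(-[c:5]3[n:2][s:8][c:6](=O)[o:3]3)c2)c1>>N#Cc1cccc(-c2cccc([C:5]#[N+:2][S-:8])c2)c1.O=[C:6]=[O:3]`. The step drawn here, read from left to right, is a loss of carbon dioxide from a 1,3,4-oxathiazol-2-one to a nitrile sulfide.

Going through the reactant from the outside in, for my own later use. At one end sits a benzene ring with a cyano group on it. A single bond joins that ring to a second benzene ring, meta to the cyano group. The second ring carries the heterocycle, again meta to the bond between the two benzene rings. The heterocycle is a five-membered ring. Walking round it: C5, N2, S8, C6, O3, and back to C5.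

C5 is the ring carbon that carries the second benzene ring, and its other two neighbours are N2 and O3. C6 is the carbonyl carbon: it carries an oxygen outside the ring by a double bond, and its ring neighbours are S8 and O3. N2 and S8 sit next to each other and carry no group at all; each has just its two ring neighbours. O3 is the ring oxygen bridging C5 and C6. So the aryl group stands on C5, the carbonyl oxygen stands on C6, and the cyano group is out on the outer benzene ring.

Now the bond changes, read from the drawn structures. C5-O3 breaks. S8-C6 breaks. These two breaks split the ring into two fragments: C5, N2 and S8 on one side; C6, O3 and the carbonyl oxygen on the other. Nothing forms between atoms that were apart in the reactant: every pair bonded in the products is already bonded there. C6-O3 rises to a double bond, so the second fragment is carbon dioxide, with C6 doubly bonded to both oxygens. The other fragment keeps both benzene rings and the cyano group as drawn, and its end is the chain C5, N2, S8. C5-N2 is drawn as a triple bond in that product, N2 carries a formal plus charge and S8 a formal minus charge. The reactant as drawn has no formal charges.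

How far a bond has come means the share that it has made of its change in Wiberg bond order between the path's two ends; energies are electronic, at B3LYP-D3(BJ)/def2-SVP, in the gas phase, counted from the minimum at the reactant end of the path. The step has a barrier of 34.0 kcal/mol and a reaction energy of +8.5 kcal/mol. The saddle point has C5-O3 at 2.05 Å (bond order 0.27) and S8-C6 at 2.19 Å (bond order 0.53). The 44 steps of its class, computed alike, have a median of 62% for how far the two breaking bonds have come at the saddle point, and eight of ten lie between 61% and 63%; here it is 62% on the mean: this step lies at that median. Of these steps the half with a reaction energy of +8.6 kcal/mol or under has its saddle points at a median of 62%, the other half at 62%: within a point of each other: in this class the two halves do not part; this step is of the less uphill half. Three classes computed alike, in the order of their median reaction energies, each with that median and with the median of how far the bonds have come at its saddle points: an allylboration of an aldehyde, 67 steps: -36.4 kcal/mol, 38%; a rearrangement of an isocyanide to a nitrile, 195 steps: -19.3 kcal/mol, 61%; this step's class, 44 steps: +8.6 kcal/mol, 62%. Over the steps of this step's class the bond in C5-O3's place is the further along at the saddle point in 100 of every 100, the one in S8-C6's place in 0; in 0 the two are level or no call can be made; in this step C5-O3 is the further along. On a next step of this step's class allow for one point to either side of the class's median: eight of ten or more of its steps lie within that. With the geometries unchanged, a better level, ωB97M-V/def2-TZVP, gives this step a barrier of 41.6 kcal/mol and a reaction energy of +17.7 kcal/mol. At ωB97M-V/def2-TZVP the median reaction energy for this step's class would be about +18 kcal/mol in place of +8.6 kcal/mol.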